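`CS[C:5](=[S:2])[O:4][c:1]1cccc(-c2ccc(Br)cc2)c1`

One bond to make, C1-S2. One bond to break, C1-O4. That is my task, and I start from the drawing: `CS[C:5](=[S:2])[O:4][c:1]1cccc(-c2ccc(Br)cc2)c1>>CS[C:5]([S:2][c:1]1cccc(-c2ccc(Br)cc2)c1)=[O:4]`.

I read the left side atom by atom. C1 is a ring carbon of the aryl group. It carries O4. O4 is joined to C5. C5 carries S2 through a double bond and also bears a methylthio group. Now the right side. C1 carries S2. S2 is joined to C5. C5 carries O4 through a double bond and keeps its methylthio group. So the aryl group has changed partners. S2 and O4 stay on C5 on both sides, and each only changes its bond to it. O4-C5 rises to a double bond. C5-S2 drops to a single bond. The other ring, with its bromine, is attached at the same ring position on both sides. Four atoms matter to me: C1, S2, O4 and C5.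

I have the step in front of me, and I give it its name. As drawn, from left to right, this step is a 1,3 shift of an aryl group from oxygen to sulfur in O-aryl thiono compounds.

Now I want numbers, and I fix my terms for them. The level is B3LYP-D3(BJ)/def2-SVP in the gas phase, the energies are given in electronic energy and a barrier is counted from the minimum at the reactant end of the path, unless something else is named. The charges are IAO charges and the bond orders are of Wiberg's kind, in the IAO basis.

Then I walk the path. The path runs in one stage. I keep my eye on C1, the atom that trades O4 for S2. How far does S2 stand from C1, and how far O4, at a point on the path? At 25% of the stretch of the path in which the bonds change, the electronic energy at B3LYP-D3(BJ)/def2-SVP in the gas phase is 31.6 kcal/mol above the minimum at the reactant end of the path, with C1-S2 at 2.45 Å (bond order 0.21), C1-O4 at 1.65 Å (0.73).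

Next I turn to the top of the path. Where does the transition state lie? 47% of the stretch of the path in which the bonds change lies before the transition state. Judged by how far the bond changes have come at the transition state, 53% on average (under 40% early, over 60% late), the transition state is central; the per cent of the stretch says where it lies on the way, which is another measure. How high is that top? The calculation gives a barrier that comes to 40.2 kcal/mol in electronic energy above the minimum at the reactant end of the path at B3LYP-D3(BJ)/def2-SVP in the gas phase. Beside it stands a barrier that comes to 41.6 kcal/mol in electronic energy above the minimum at the reactant end of the path at ωB97M-V/def2-TZVP//B3LYP-D3(BJ)/def2-SVP in the gas phase.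

I turn to C1-S2 and C1-O4 once more, on the other side of the top. At 74% of the stretch of the path in which the bonds change, the electronic energy at B3LYP-D3(BJ)/def2-SVP in the gas phase is 28.7 kcal/mol above the minimum at the reactant end of the path, with C1-S2 at 2.14 Å (bond order 0.84), C1-O4 at 2.11 Å (0.11).

At 74% of that stretch the path is not yet at its end: the energy there lies 42.6 kcal/mol above the minimum at the product end of the path. The step carries a -13.9 kcal/mol reaction energy in electronic energy between the minima at the two ends of the path at B3LYP-D3(BJ)/def2-SVP in the gas phase.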